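Right, eyes on the structure, please. We stand at the reactant end of the path, with every bond of the ring intact. Here is the step as drawn: `O=C[C:2]1=[CH:4][C:8](=O)[C:9](=[O:6])[O:1]1>>O=C[C:2]([CH:4]=[C:8]=O)=[O:1].[C-:9]#[O+:6]`. As drawn, from left to right, this step is a loss of carbon monoxide from a furan-2,3-dione to an alpha-oxoketene.

The reactant is a five-membered ring with one oxygen in it. Walk around it with me: O1 is bonded to C2, C2 carries a double bond to C4, C4 is bonded to C8, C8 to C9, and C9 closes the ring back to O1. C2 bears the formyl group, C8 bears a ketone oxygen, and C9 bears O6 as its carbonyl oxygen.

Now compare the two sides of the arrow, which you can do with no calculation at all. Two bonds break, O1-C9 and C9-C8, and C9 leaves with O6 as carbon monoxide. The ring is gone on the right: you have an open chain with the formyl group and O1 on C2, and with C8 as a ketene carbon joined to C4. O1-C2 rises to a double bond. C8-C4 rises to a double bond. C4-C2 drops to a single bond. C9-O6 rises to the triple bond of carbon monoxide.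

You need the conventions now: the level is B3LYP-D3(BJ)/def2-SVP in the gas phase and the energies are given in electronic energy, unless something else is named; a barrier is counted from the minimum at the reactant end of the path. By bond order is meant the Wiberg bond order in the IAO basis, by charge the IAO charge.

Keep your eyes on the two ring bonds at C9, O1-C9 and C9-C8. 2% into the stretch of the path in which the bonds change, the electronic energy at B3LYP-D3(BJ)/def2-SVP in the gas phase stands at 4.1 kcal/mol above the minimum at the reactant end of the path; O1-C9 is 1.49 Å long (bond order 0.87), C9-C8 is 1.62 Å long (0.84).

Where does the transition state lie? The transition state comes at 46% of the stretch of the path in which the bonds change, and judged by how far the bond changes have come, the transition state is late.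

How high is that saddle point? The climb comes out as a barrier of 24.2 kcal/mol in electronic energy above the minimum at the reactant end of the path at B3LYP-D3(BJ)/def2-SVP in the gas phase. Beside it stands a barrier of 24.4 kcal/mol in electronic energy above the minimum at the reactant end of the path at ωB97M-V/def2-TZVP//B3LYP-D3(BJ)/def2-SVP in the gas phase.

Now the two ring bonds at C9: do they change together or one after the other? Along the path O1-C9 changes before C9-C8. On the scale of the path, O1-C9 is half changed at 25% of the stretch of the path in which the bonds change, and C9-C8 is half changed at 46% of that stretch.

Walk on past the saddle point. The bonds to look at are again O1-C9 and C9-C8. 98% into the stretch of the path in which the bonds change, the electronic energy at B3LYP-D3(BJ)/def2-SVP in the gas phase stands at 16.8 kcal/mol above the minimum at the reactant end of the path; O1-C9 is 2.50 Å long (bond order 0.06), C9-C8 is 2.65 Å long (0.05). At 98% of that stretch the path is not yet at its end: the energy there lies 3.5 kcal/mol above the minimum at the product end of the path. The calculation gives a 13.3 kcal/mol reaction energy in electronic energy between the minima at the two ends of the path at B3LYP-D3(BJ)/def2-SVP in the gas phase.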